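`CCc1ccc2[nH]cc([C:6](C[C@@H](C)CC)=[O:4])c(=O)c2c1.[RuH:1]<-1<-2<-3<-4<-5<-6([O]CC[NH:3]6C)<-[cH]6[c]1([cH]5[c]2([cH]4[c]36C)C)C`

The organic partner is a quinolone with an ethyl group on its benzo ring and, on the ring carbon beside the ring carbonyl, a ketone, whose carbon C6 bonds to oxygen O4 and carries a branched alkyl chain, shown here beside its ruthenium partner: `CCc1ccc2[nH]cc([C:6](C[C@@H](C)CC)=[O:4])c(=O)c2c1.[RuH:1]<-1<-2<-3<-4<-5<-6([O]CC[NH:3]6C)<-[cH]6[c]1([cH]5[c]2([cH]4[c]36C)C)C>>CCc1ccc2[nH]cc([C@@H:6](C[C@@H](C)CC)[OH:4])c(=O)c2c1.[Ru:1]<-1<-2<-3<-4<-56([N:3](C)CC[O]6)<-[cH]6[c]1(C)[cH]5[c]2([cH]3[c]46C)C`. An arrow in the drawing shows a ligand atom that lends electrons to the metal, and arrows from neighbouring carbons stand for one side-on hold. The energies and geometries were taken from OrbMol v2 (a neural network potential). At the start and at the end the two molecules lie together as one complex. The ligands of Ru1 at the start include mesitylene and an amino alkoxide, and H1 sits on the metal while H3 sits on N3. The change drawn is a transfer of two hydrogens, one from ruthenium and one from nitrogen, to a carbonyl group. By the drawing, C6-H1 and O4-H3 form, and Ru1-H1 and N3-H3 break.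

The forecaster saw the drawing, the kind of step, the method and a note on the starting form, and no number. The forecaster reasoned that the hydride on the metal and the acidic proton on N3 travelled in a single outer-sphere event, concerted but uneven, with H1 reaching C6 first and H3 following late to O4, and it judged that the hydrogen bond from N3 to O4, already present in the starting minimum, lowered the start and raised the barrier counted from it. It judged the ketone a poor acceptor, because the ring nitrogen pushed density through the vinylogous amide into the C6 carbonyl, and it counted the alkyl chain on C6 as mild bulk. Against this it weighed a strongly donating hydride source, the neutral mesitylene-bearing metal with its anionic alkoxide arm, along with attractive contact between the aromatic ring on C6 and the ring ligand at the saddle, and it expected a moderate barrier. It reasoned that the step gave up the conjugation of the carbonyl and left an unsaturated metal, supported by donation from the amido N3 and the alkoxide oxygen, while the new hydroxyl recovered some energy through a hydrogen bond to the ligand or the neighbouring ring carbonyl, and it expected a mildly uphill step. For an uphill step with a weak acceptor, it expected a fairly late saddle in the hydride transfer, with Ru1-H1 stretched modestly from its usual length.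

Now for what the calculation found. The earlier and later steps of the cycle were not calculated. The saddle point belongs to the move of the hydride, with the proton still on nitrogen. Geometry comes first, starting with the hydrogen in flight: at the saddle point C6-H1 is 1.43 Å, and Ru1-H1 stands at 1.74 Å at the saddle. Then the proton: O4-H3 reads 1.68 Å in the transition state, and N3-H3 measures 1.04 Å at the saddle. For C6-H1 in the transition structure the forecast came to 1.52 Å, 0.09 Å too long, and the forecast of 1.74 Å for Ru1-H1 in the transition state met the computed value. The angle Ru1-H1-C6 measures 157° in the transition structure, and at the transition state the angle N3-H3-O4 comes to 163°. At the saddle point Ru1-N3 measures 2.15 Å, and at the saddle point O4-C6 comes to 1.28 Å. The aromatic ring on C6 faces the ring ligand of Ru1, and the opposite arrangement was not computed. Bond lengths at the start and the end are left out, as too few were checked. The path runs through to the alcohol, and it is less sure that no ion pair, with the hydride alone moved, lies on the way behind a saddle point of its own. OrbMol v2 was fitted to ωB97M-V/def2-TZVPD, and a small network trained at this level on similar steps corrected its electronic energies. Zero-point energy is missing from the electronic energies, and a hydrogen moves in this step. Values are gas-phase electronic energy, measured from the starting form. The path climbs to a saddle point 14.3 kcal/mol above the start. The barrier is counted from a single conformer and arrangement of the partners, and a lower one may exist. The guess for the barrier, 10.0 kcal/mol, turned out 4.3 kcal/mol too low. The second minimum sits 2.5 kcal/mol above the first, which leaves a return barrier of 11.8 kcal/mol. The forecast of 5.0 kcal/mol for end minus start lay 2.5 kcal/mol too high.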